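`COC(=O)C[C:5]#[N+:7][S-:1].C[Se][CH:9]=[CH2:8]>>COC(=O)C[C:5]1=[N:7][S:1][C@H:9]([Se]C)[CH2:8]1`

`COC(=O)C[C:5]#[N+:7][S-:1].O=C[CH:9]=[CH2:8]>>COC(=O)C[C:5]1=[N:7][S:1][C@H:9](C=O)[CH2:8]1`

The pair shown is made of two reactions of a single class: each time, from left to right as drawn, a 1,3-dipolar cycloaddition of a nitrile sulfide to an alkene.

One swap separates the two: the group on C9 is methylseleno in the methylseleno member and formyl in the formyl member. Left-hand side, both members: two molecules. One is the same nitrile sulfide each time, `COC(=O)C[C:5]#[N+:7][S-:1]`, with a triple bond C5-N7, a formal positive charge on N7 and a formal negative charge on S1. The other is the alkene, `C[Se][CH:9]=[CH2:8]` for the methylseleno member and `O=C[CH:9]=[CH2:8]` for the formyl member, with a double bond C8-C9; C8 is the bare methylene end. Right-hand side: one molecule, `COC(=O)C[C:5]1=[N:7][S:1][C@H:9]([Se]C)[CH2:8]1` for the methylseleno member and `COC(=O)C[C:5]1=[N:7][S:1][C@H:9](C=O)[CH2:8]1` for the formyl member. Note the new five-membered ring. Two bonds form, C5-C8 and S1-C9. C8-C9 drops to a single bond, and C5-N7 is drawn as a double bond on the right. No bond is gone outright, but both formal charges are. Position of the swapped group: on the left it sits on the alkene carbon C9, and on the right on the ring carbon C9, bonded to S1 and C8. So on each side it stands directly on an atom whose bonds change.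

Right-hand side less left-hand side, taken between the separate, relaxed molecules of the two sides: that is either member's reaction energy; the structures of reactants and products were optimised once, at B3LYP-D3(BJ)/def2-SVP, and both levels use them; the four reaction energies are electronic energies, computed for the gas phase; a difference of 1.0 kcal/mol or less is too close to call; above that, the lower reaction energy is the more negative or less positive one.

At M06-2X/def2-TZVP the methylseleno member shows a reaction energy of -49.5 kcal/mol, the formyl member one of -48.8 kcal/mol; with a difference of 0.7 kcal/mol no lower member is named.

For the reaction energy at ωB97M-V/def2-TZVP the calculation returns -55.5 kcal/mol for the methylseleno member and -54.3 kcal/mol for the formyl member: a difference of 1.2 kcal/mol, and the methylseleno member lies lower.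

The formyl member's reaction energy less the methylseleno member's equals the energy of an exchange on paper, in which the formyl member's reaction runs forwards and the methylseleno member's backwards.

The step from M06-2X/def2-TZVP to ωB97M-V/def2-TZVP changes the reaction energy of the methylseleno member by -6.0 kcal/mol and that of the formyl member by -5.5 kcal/mol; with its sign, the difference is +0.7 kcal/mol before and +1.2 kcal/mol after the change, 0.5 kcal/mol apart.

From 621 reactions of this class 1,131 pairs were formed and counted: one reaction energy shifts by 6.0 kcal/mol and a pair's difference by 0.4 kcal/mol (median sizes); in eight pairs out of ten the difference changes by 0.8 kcal/mol at most; of 890 pairs with a lower member at M06-2X/def2-TZVP, that member is still the lower at ωB97M-V/def2-TZVP in 823, the other one in none, and the call is too close in 67; the pairs counted for the class include this pair.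

Given a further pair from this class, the difference at ωB97M-V/def2-TZVP can be put equal to the one at M06-2X/def2-TZVP, a rule that is off by 0.8 kcal/mol or less eight times out of ten; in 823 of the 890 ranked pairs the lower member stays the same; one reaction energy alone shifts by 6.0 kcal/mol in the median, at least double the 0.4 kcal/mol of a difference; the counts compare one setting with the other and give no verdict on either level.

For this pair the rule is off by 0.5 kcal/mol, a miss within the 0.8 kcal/mol that covers eight pairs in ten; and a ranking is possible at ωB97M-V/def2-TZVP (the methylseleno member lower) but not at M06-2X/def2-TZVP.

How often such an estimate holds was counted on some computed cases of the class; for further cases it may hold less often.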